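What sits on the atoms that are going to react? The alkene `CO/[CH:3]=[CH:1]/C=O` has two carbons in its double bond: C3 bears a methoxy group, and C1 bears the aldehyde group. In the other partner, here `N#CC[C:5]#[N+:7][S-:8]`, carbon C5 is joined to nitrogen N7 and N7 is joined to sulfur S8, with a formal plus charge on N7 and a formal minus charge on S8. C5 bears a cyanomethyl group in this member.

What has to happen to these atoms? The reaction as drawn tells us: `N#CC[C:5]#[N+:7][S-:8].CO/[CH:3]=[CH:1]/C=O>>CO[C@@H:3]1[C:5](CC#N)=[N:7][S:8][C@H:1]1C=O`. Two bonds form, C5-C3 and S8-C1. C3-C1 drops to a single bond. C5-N7 is drawn as a triple bond in the partner and as a double bond in the product. The product `CO[C@@H:3]1[C:5](CC#N)=[N:7][S:8][C@H:1]1C=O` holds a five-membered ring. Its ring atoms are C3, C5, N7, S8 and C1, and the aldehyde group stays outside that ring on C1.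

Which part of this changes from member to member? Only the group on C5. The other three partners are `C[C:5]#[N+:7][S-:8]` for the methyl member, `[CH:5]#[N+:7][S-:8]` for the hydrogen member and `FC(F)[C:5]#[N+:7][S-:8]` for the difluoromethyl member, and all four meet the same alkene. As drawn, the hydrogen member has no carbon group on C5, while the other three attach a carbon there. In the methyl member that carbon bears only hydrogens. In the cyanomethyl member it is a methylene, and the cyano group stands one carbon away from C5. In the difluoromethyl member both fluorines sit on the carbon attached to C5. In every product the varied group stands on the ring carbon next to C3, the carbon with the methoxy group.

What could one say before any energy is known? The forecaster pictured the partner bearing C5 as a dipole. It reasoned that the barrier would depend mainly on how high the occupied frontier orbital of that dipole lay and on how easily the dipole would bend. The forecaster expected hydrogen to pay the smallest price for bending and to meet nothing near the methoxy group, and it concluded that hydrogen would have the lowest barrier. Methyl should help a little by raising the orbital. The forecaster thought that methyl would also stabilise the linear dipole and touch the methoxy group, and it expected a barrier slightly above hydrogen. The forecaster reasoned that the cyano group would pull density through the methylene and lower the orbital, which would leave the sulfur end less nucleophilic and put cyanomethyl higher again. The forecaster judged that difluoromethyl would have the highest barrier of the four, since its two fluorines would draw density straight out of the dipole and its size would count next to the methoxy group.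

That claim needs numbers, and the numbers need a convention: barriers are counted from the separated molecules; unless something else is named they are given in electronic energy, in the gas phase, at ωB97M-V/def2-TZVP//B3LYP-D3(BJ)/def2-SVP. On the sequence of the four, the blind forecast that the barriers would rise in the order the hydrogen member, the methyl member, the cyanomethyl member and the difluoromethyl member does not hold: in rising order of the barrier in electronic energy above the separated molecules at ωB97M-V/def2-TZVP//B3LYP-D3(BJ)/def2-SVP in the gas phase: the cyanomethyl member, 7.9 kcal/mol; the difluoromethyl member, 9.5 kcal/mol; the methyl member, 11.4 kcal/mol, and the hydrogen member, 11.7 kcal/mol, about the same. The calculation spans a range of 3.8 kcal/mol between the lowest and the highest value of the barrier in electronic energy above the separated molecules at ωB97M-V/def2-TZVP//B3LYP-D3(BJ)/def2-SVP in the gas phase in the series.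

What else has to be known? Next comes the reaction energy of each member. In rising order of the reaction energy in electronic energy between the separate, relaxed molecules of the two sides at ωB97M-V/def2-TZVP//B3LYP-D3(BJ)/def2-SVP in the gas phase: the difluoromethyl member, -48.1 kcal/mol, and the cyanomethyl member, -47.4 kcal/mol, about the same; the hydrogen member, -41.7 kcal/mol; the methyl member, -39.8 kcal/mol. Does the reaction energy go along with the barrier here?

Among the four members, in every pair that differs in both, the lower barrier in electronic energy above the separated molecules at ωB97M-V/def2-TZVP//B3LYP-D3(BJ)/def2-SVP in the gas phase goes with the lower reaction energy between the separate, relaxed molecules of the two sides; in one further pair the barrier differs though the reaction energy does not.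

A careful reader now asks what the atoms look like at the saddle point, and the measures have to be named for that: charges are IAO charges and bond orders are Wiberg bond orders in the IAO basis, at B3LYP-D3(BJ)/def2-SVP. The transition state is early in all four members. The optimised structures have lengths of 2.07 Å for C5-C3 and 2.80 Å for S8-C1 at the transition state of the hydrogen member and lengths of 2.07 Å for C5-C3 and 2.73 Å for S8-C1 at the transition state of the methyl member. Beside them stand lengths of 2.10 Å for C5-C3 and 2.78 Å for S8-C1 at the transition state of the cyanomethyl member and lengths of 2.08 Å for C5-C3 and 2.82 Å for S8-C1 at the transition state of the difluoromethyl member. For two of the members the calculation can name the bond that has come further: C5-C3 is further along than S8-C1 at the transition state of the hydrogen member, and at the transition state of the difluoromethyl member, C5-C3 is further along than S8-C1. And the S8-C1 distance at the transition state: does it go along with the barrier?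

Among the four members, in two of the three pairs that differ in both, the lower barrier in electronic energy above the separated molecules at ωB97M-V/def2-TZVP//B3LYP-D3(BJ)/def2-SVP in the gas phase goes with the longer S8-C1 distance at the transition state, in the other one with the shorter: the two do not go one way together; in two further pairs the barrier differs though that distance does not.

Now the charges, beginning at S8. In rising order of the charge on S8 at the transition state: the methyl member, 0.06 e, and the hydrogen member, 0.07 e, and the cyanomethyl member, 0.08 e, about the same; the difluoromethyl member, 0.11 e. On the alkene side, the two carbons carry 0.08 e on C3 at the transition state of the hydrogen member and -0.25 e on C1. The same two atoms carry 0.08 e on C3 at the transition state of the difluoromethyl member and -0.24 e on C1. That leaves the atom that bears the varied group. In rising order of the charge on C5 at the transition state: the hydrogen member, -0.04 e; the difluoromethyl member, 0.06 e; the cyanomethyl member, 0.12 e, and the methyl member, 0.14 e, about the same. Does the charge on C5 at the transition state go along with the barrier?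

Among the four members, in three of the four pairs that differ in both, the lower barrier in electronic energy above the separated molecules at ωB97M-V/def2-TZVP//B3LYP-D3(BJ)/def2-SVP in the gas phase goes with the more positive charge on C5 at the transition state, in the other one with the more negative; in one further pair the barrier differs though that charge does not.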